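Let us start with the bonds. In `C[CH:5]1[N:3]=[N:7][C:8](N)=[C:9]1N>>C/[CH:5]=[C:9](\N)[C:8](N)=[N+:7]=[N-:3]` you see one bond that breaks, C5-N3, and nothing that forms. The reactant `C[CH:5]1[N:3]=[N:7][C:8](N)=[C:9]1N` is a five-membered ring as drawn: C5 carries a methyl group and is joined to N3 on one side and to C9 on the other; N3 is doubly bonded to N7; N7 is joined to C8; C8 and C9 each carry an amino group and share a double bond. What happens to a ring when you cut one of its bonds? It opens into a chain, and that chain is the product `C/[CH:5]=[C:9](\N)[C:8](N)=[N+:7]=[N-:3]`.

Now follow the chain along. C5-C9 rises to a double bond. C8-C9 drops to a single bond, and N7-C8 rises to a double bond. N7 ends up with a formal positive charge and N3, now the terminal atom, with a formal negative one. So you have one cut and a rearrangement of the drawn double bonds around what used to be the ring.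

That much you can read from the drawings. What you cannot read from them is the price. How high is the saddle point above the closed ring? Where does the open chain lie in energy against the ring? And, the real topic today, how does the number you quote depend on the level you name with it?

A word on bookkeeping, which you need to hear once: barriers are counted from the minimum at the reactant end of the path; unless something else is named they are given in electronic energy, in the gas phase, at B3LYP-D3(BJ)/def2-SVP. The saddle point and the minima on both sides were optimised at that level, and every other level you will hear is a single point on those structures.

Take the geometry's own level. For the ring opening the calculation finds a barrier in electronic energy above the minimum at the reactant end of the path at B3LYP-D3(BJ)/def2-SVP in the gas phase that comes to 31.1 kcal/mol. The open chain comes with a 15.9 kcal/mol reaction energy in electronic energy between the minima at the two ends of the path at B3LYP-D3(BJ)/def2-SVP in the gas phase.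

What if you keep this basis set and leave out the dispersion term? You then obtain a barrier in electronic energy above the minimum at the reactant end of the path at B3LYP/def2-SVP//B3LYP-D3(BJ)/def2-SVP in the gas phase that comes to 31.2 kcal/mol. Set against B3LYP-D3(BJ)/def2-SVP, B3LYP/def2-SVP//B3LYP-D3(BJ)/def2-SVP moves the barrier, counted from the minimum at the reactant end of the path, by 0.1 kcal/mol, which counts as about the same, both in electronic energy in the gas phase. For the chain against the ring you get a 15.4 kcal/mol reaction energy in electronic energy between the minima at the two ends of the path at B3LYP/def2-SVP//B3LYP-D3(BJ)/def2-SVP in the gas phase.

Next comes a level with another functional and another basis set. Here the computed result is a barrier in electronic energy above the minimum at the reactant end of the path at M06-2X/def2-TZVP//B3LYP-D3(BJ)/def2-SVP in the gas phase that comes to 39.1 kcal/mol. Set against B3LYP-D3(BJ)/def2-SVP, M06-2X/def2-TZVP//B3LYP-D3(BJ)/def2-SVP raises the barrier, counted from the minimum at the reactant end of the path, by 8.0 kcal/mol, both in electronic energy in the gas phase. Beside it stands an 18.6 kcal/mol reaction energy in electronic energy between the minima at the two ends of the path at M06-2X/def2-TZVP//B3LYP-D3(BJ)/def2-SVP in the gas phase.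

One level remains. Its single points yield a barrier in electronic energy above the minimum at the reactant end of the path at ωB97M-V/def2-TZVP//B3LYP-D3(BJ)/def2-SVP in the gas phase that comes to 39.8 kcal/mol, and with it a 21.9 kcal/mol reaction energy in electronic energy between the minima at the two ends of the path at ωB97M-V/def2-TZVP//B3LYP-D3(BJ)/def2-SVP in the gas phase. And the shift you write next to it in your notes? Set against B3LYP-D3(BJ)/def2-SVP, ωB97M-V/def2-TZVP//B3LYP-D3(BJ)/def2-SVP raises the barrier, counted from the minimum at the reactant end of the path, by 8.7 kcal/mol, both in electronic energy in the gas phase.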